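How high is the barrier of this step, and which of its many numbers should I quote?

Start with the groups around the reacting atoms in the drawing: `C/[N+:1]([CH2-:8])=[CH:3]\[C:2](C)=O.c1coc(C[C:6]#[CH:7])n1>>C[N:1]1[CH2:8][C:6](Cc2ncco2)=[CH:7][C@H:3]1[C:2](C)=O`. In the first molecule, N1 carries a methyl group and a positive charge and is bonded to both C8 and C3. C8 is a bare methylene end with a negative charge, while C3 carries one hydrogen and an acetyl group through C2. In the second molecule, C7 is the terminal alkyne carbon, and C6 carries a methylene group that leads to an oxazole ring. Two bonds form, C3-C7 and C8-C6. The product holds a five-membered ring with one nitrogen.

As drawn, from left to right, this step is a 1,3-dipolar cycloaddition of an azomethine ylide to an alkyne.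

The forecaster reasoned that the acetyl group on C3 would spread the charge of the ylide. It thought the alkyne unactivated, and it judged that the triple bond would get little frontier-orbital help from the oxazole side. The forecaster reasoned that such a partner would push the barrier up. For the overall change, the forecaster reasoned that two new single bonds would replace one alkyne pi bond and the delocalised ylide. It expected a strongly downhill reaction.

Now we need a convention: unless the sentence names something else, read every energy as electronic energy at ωB97M-V/def2-TZVP on geometries from B3LYP-D3(BJ)/def2-SVP in the gas phase and every barrier as measured from the separated molecules. The calculation places the saddle point at a barrier of 3.5 kcal/mol in electronic energy above the separated molecules at ωB97M-V/def2-TZVP//B3LYP-D3(BJ)/def2-SVP in the gas phase. The blind forecast of 14.0 kcal/mol for the barrier in electronic energy above the separated molecules at ωB97M-V/def2-TZVP//B3LYP-D3(BJ)/def2-SVP in the gas phase proved 10.5 kcal/mol too high.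

That is the bare electronic energy, and other kinds of energy can be quoted for the same saddle point. Every molecule vibrates even in its lowest state, and zero-point energy is the energy of that residual motion. With that term, the saddle point sits at a barrier of 4.5 kcal/mol in electronic energy with zero-point energy above the separated molecules at ωB97M-V/def2-TZVP//B3LYP-D3(BJ)/def2-SVP in the gas phase. Enthalpy gives a barrier of 4.3 kcal/mol in enthalpy above the separated molecules at ωB97M-V/def2-TZVP//B3LYP-D3(BJ)/def2-SVP in the gas phase. Free energy brings a barrier of 16.6 kcal/mol in free energy (harmonic, 1 atm) above the separated molecules at ωB97M-V/def2-TZVP//B3LYP-D3(BJ)/def2-SVP in the gas phase. The treatment of low modes after Grimme gives a barrier of 17.9 kcal/mol in free energy (low modes after Grimme, 1 atm) above the separated molecules at ωB97M-V/def2-TZVP//B3LYP-D3(BJ)/def2-SVP in the gas phase. With the standard state changed, the harmonic treatment gives a barrier of 14.7 kcal/mol in free energy (harmonic, 1 M) above the separated molecules at ωB97M-V/def2-TZVP//B3LYP-D3(BJ)/def2-SVP in the gas phase. The Grimme treatment, on that same standard state, gives a barrier of 16.0 kcal/mol in free energy (low modes after Grimme, 1 M) above the separated molecules at ωB97M-V/def2-TZVP//B3LYP-D3(BJ)/def2-SVP in the gas phase.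

Next comes the starting point of the count. The calculation shows a barrier of 11.0 kcal/mol in electronic energy above the complex of the two partners at ωB97M-V/def2-TZVP//B3LYP-D3(BJ)/def2-SVP in the gas phase. Free energy from the same zero gives a barrier of 13.0 kcal/mol in free energy (harmonic, 1 atm) above the complex of the two partners at ωB97M-V/def2-TZVP//B3LYP-D3(BJ)/def2-SVP in the gas phase. Counted from the complex of the two partners the barrier in electronic energy at B3LYP-D3(BJ)/def2-SVP in the gas phase is 8.7 kcal/mol higher than counted from the separated molecules. Keep basis-set superposition in mind: with a double-zeta basis, partners that sit close use each other's basis functions, so the complex and the saddle point both come out a few kcal/mol too low relative to the separated molecules.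

Last, consider where the step leads. The path ends with a reaction energy that comes to -61.3 kcal/mol in electronic energy between the minima at the two ends of the path at ωB97M-V/def2-TZVP//B3LYP-D3(BJ)/def2-SVP in the gas phase. The same path shows a reaction energy that comes to -55.1 kcal/mol in electronic energy between the minima at the two ends of the path at B3LYP-D3(BJ)/def2-SVP in the gas phase. The two sides show a reaction energy that comes to -77.2 kcal/mol in electronic energy between the separate, relaxed molecules of the two sides at ωB97M-V/def2-TZVP//B3LYP-D3(BJ)/def2-SVP in the gas phase. The blind forecast of -58.0 kcal/mol for the reaction energy in electronic energy between the separate, relaxed molecules of the two sides at ωB97M-V/def2-TZVP//B3LYP-D3(BJ)/def2-SVP in the gas phase proved 19.2 kcal/mol too high.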